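`C[C:4]#[N+:1][CH2-:7].FC(F)[C:8]1=[CH:2]CCC1`

What does a methyl group on C4 do to the barrier of this cycloaddition, compared with a plain hydrogen?

Let us start with the drawing. The methyl member is `C[C:4]#[N+:1][CH2-:7].FC(F)[C:8]1=[CH:2]CCC1>>C[C:4]1=[N:1][CH2:7][C@:8]2(C(F)F)CCC[C@H:2]12`, and the hydrogen member is `[CH:4]#[N+:1][CH2-:7].FC(F)[C:8]1=[CH:2]CCC1>>FC(F)[C@@:8]12CCC[C@@H:2]1[CH:4]=[N:1][CH2:7]2`. The ring partner in both is `FC(F)[C:8]1=[CH:2]CCC1`, a cyclopentene carrying a difluoromethyl group on C8 and a hydrogen on C2. Its double bond joins C8 to C2. The other partner, `[CH2-:7][N+:1]#[C:4]C` in the methyl member and `[CH:4]#[N+:1][CH2-:7]` in the hydrogen member, is a chain of C4, N1 and C7. It is drawn with a triple bond from C4 to N1, a formal positive charge on N1 and a formal negative charge on the methylene end C7. Two bonds form in the same step, C4-C2 and C7-C8, while C4-N1 drops to a double bond and C2-C8 drops to a single bond. C4 carries the group that varies, so the change sits directly on an atom that gains a bond.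

Here is what one would expect from the structures. The forecaster expected the methyl group to pull two ways. Pushing density into the ylide should make it a somewhat better nucleophile and should lower the barrier a little. The forecaster reasoned that the methyl would also stabilize the starting ylide and that this stabilization would be lost as C4 bends during bond formation. The methyl should also have to tuck over the cyclopentene ring, close to the ring methylene hydrogens and the difluoromethyl group. The forecaster concluded that these two penalties would outweigh the gain in nucleophilicity and that the hydrogen member would have the lower barrier, and it guessed a size for that gap.

For the energies, unless the sentence names something else, read every energy as electronic energy at ωB97M-V/def2-TZVP on geometries from B3LYP-D3(BJ)/def2-SVP in the gas phase and every barrier as measured from the separated molecules. The blind forecast that the hydrogen member would have the lower barrier does not hold: the barrier in electronic energy above the separated molecules at ωB97M-V/def2-TZVP//B3LYP-D3(BJ)/def2-SVP in the gas phase for the methyl member, 4.6 kcal/mol, is lower than that for the hydrogen member, 6.1 kcal/mol. The blind forecast of 2.0 kcal/mol for the gap by which the hydrogen member would lie below the other, both barriers taken in electronic energy above the separated molecules at ωB97M-V/def2-TZVP//B3LYP-D3(BJ)/def2-SVP in the gas phase, came out 3.5 kcal/mol too large. From one member to the other, in the calculation, the barrier in electronic energy above the separated molecules at ωB97M-V/def2-TZVP//B3LYP-D3(BJ)/def2-SVP in the gas phase of the methyl member lies 1.5 kcal/mol below that of the hydrogen member.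

Now to the transition states, beginning with the bond at the changed atom and then taking the bond at the far end of the chain. The methyl member shows C4-C2 at 2.42 Å and C7-C8 at 2.58 Å at the transition state of the methyl member, and the hydrogen member shows C4-C2 at 2.39 Å and C7-C8 at 2.52 Å at the transition state of the hydrogen member. By bond order is meant the Wiberg bond order in the IAO basis, at B3LYP-D3(BJ)/def2-SVP. The two members are about the same in the C4-C2 distance, the mean share of their change in bond order that the two forming bonds have made and the synchronicity, all at the transition state. For the other forming bond, C7-C8 at the transition state of the methyl member, 2.58 Å, is longer than that bond at the transition state of the hydrogen member, 2.52 Å. Within each member, C4-C2 and C7-C8 are about equally far along at the transition state of the methyl member, and C4-C2 and C7-C8 are about equally far along at the transition state of the hydrogen member. The transition state is early in both members.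

As for where the step ends, the reaction energy in electronic energy between the separate, relaxed molecules of the two sides at ωB97M-V/def2-TZVP//B3LYP-D3(BJ)/def2-SVP in the gas phase for the hydrogen member, -78.6 kcal/mol, is higher than that for the methyl member, -80.7 kcal/mol. The step also has a second pair of barriers, and here the barrier in electronic energy above the separated molecules at B3LYP-D3(BJ)/def2-SVP in the gas phase for the methyl member, 0.9 kcal/mol, is lower than that for the hydrogen member, 2.7 kcal/mol.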